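`[CH:5]#[N+:6][NH-:1].C/[CH:4]=[CH:7]/C>>C[C@@H:4]1[CH:5]=[N:6][NH:1][C@H:7]1C`

`[CH:5]#[N+:6][NH-:1].COB(OC)/[CH:7]=[CH:4]/C>>COB(OC)[C@@H:7]1[NH:1][N:6]=[CH:5][C@H:4]1C`

One class holds both reactions shown: taken from left to right as drawn, either one is a 1,3-dipolar cycloaddition of a nitrile imine to an alkene.

One group is all that changes between the two: C7 carries a methyl group in the methyl member and a dimethoxyboryl group, a boron with two methoxy groups bonded to C7 through boron, in the dimethoxyboryl member. Left-hand side of each: two separate molecules. One is the nitrile imine, identical in both reactions, a chain C5, N6, N1 with a hydrogen on C5, a hydrogen on N1, a formal plus charge on N6 and a formal minus charge on N1. The other is the alkene, with a C4-C7 double bond and a methyl group on C4. Right-hand side of each: one molecule, a five-membered ring of C4, C5, N6, N1 and C7, with no formal charges. New on the right in both members: the C5-C4 bond and the N1-C7 bond, and these two close the ring. Gone from the left: the C5-N6 triple bond, a double bond on the right, and the C4-C7 double bond, which drops to a single bond. The changed group stands directly on C7, an atom whose bonds change: an alkene carbon on the left, a ring carbon bonded to N1 and C4 on the right.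

Only the kind of energy changes; level and medium stay B3LYP-D3(BJ)/def2-SVP and the gas phase; a difference of 1.0 kcal/mol or less is too close to call; above that, the lower reaction energy is the more negative or less positive one; neither kind of energy has structures of its own: structures and harmonic frequencies are those of B3LYP-D3(BJ)/def2-SVP; right-hand side less left-hand side, taken between the separate, relaxed molecules of the two sides: that is either member's reaction energy; each free energy is that of ideal gases at 1 atm and 298.15 K; where two molecules become one, the free motion of two is traded for vibration in one, and the entropy so lost puts the reaction energy in free energy above the electronic one.

In electronic energy the reaction energy of the methyl member is -62.3 kcal/mol and that of the dimethoxyboryl member -57.3 kcal/mol, so that the methyl member lies 5.0 kcal/mol lower.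

The methyl member has a reaction energy of -43.8 kcal/mol in free energy, the dimethoxyboryl member one of -38.4 kcal/mol; the difference comes to 5.4 kcal/mol, and the lower value belongs to the methyl member.

Subtracting the methyl member's reaction energy from the dimethoxyboryl member's gives the energy of a formal exchange: the dimethoxyboryl member's reaction forwards, the methyl member's backwards.

From electronic energy to free energy, +18.5 kcal/mol is the shift of the methyl member's reaction energy and +18.9 kcal/mol that of the dimethoxyboryl member's; that takes the difference from +5.0 kcal/mol to +5.4 kcal/mol: a change of 0.4 kcal/mol.

Within the class (149 counted pairs from 178 reactions), one reaction energy shifts by 19.2 kcal/mol and a pair's difference by 0.4 kcal/mol (median sizes); in eight pairs out of ten the difference changes by 0.8 kcal/mol at most; a lower member is named in electronic energy in 101 pairs; in free energy that member stays lower in 93, gives way in none, and the call is too close in 8; that count includes this pair.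

Looking ahead to the next pair of this class, the difference in electronic energy serves as the estimate in free energy, to within 0.8 kcal/mol eight times out of ten; the lower member stays the lower in 93 of 101 pairs that can be ranked; one reaction energy alone shifts by 19.2 kcal/mol in the median, at least double the 0.4 kcal/mol of a difference; what is measured is the change of the kind of energy, not the error of the harmonic treatment.

In this pair the difference changes by 0.4 kcal/mol, within the rule's 0.8 kcal/mol; the ranking is the same both times: the methyl member lies lower in electronic energy and in free energy.

How often such an estimate holds was counted on some computed cases of the class; for further cases it may hold less often.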